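The groups on and next to the reacting atoms can be read straight off the drawing: `COc1ccccc1[N+:1]([CH-:6][C:9](C)=[CH2:3])=[CH2:4]>>COc1ccccc1[N:1]1[CH:6]=[C:9](C)[CH2:3][CH2:4]1`. As drawn, from left to right, this step is a 1,5-electrocyclisation of a C-vinyl azomethine ylide.

The reactant carries a formal positive charge on N1 and a formal negative charge on the neighbouring C6. N1 bears an aryl ring with a methoxy group on the ring carbon next to the point of attachment, and N1 is double-bonded to C4, a methylene end. C6 carries one hydrogen and links N1 to C9. C9 bears a methyl group and is double-bonded to C3, the second methylene end. The product is a neutral five-membered ring containing one nitrogen, and the aryl ring sits on that nitrogen. The one new bond is C4-C3, joining the two methylene ends and closing the ring. N1-C4 drops to a single bond, and C9-C3 drops to a single bond. C6-C9 rises to a double bond, with N1 on its C6 end and the methyl group on its C9 end. The formal charges on N1 and C6 are gone from the product.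

Only the level of the energy changes: the geometries are those of B3LYP-D3(BJ)/def2-SVP; a reaction energy is the difference between the reactant and the product, each at its lowest located minimum; electronic energies in the gas phase are used throughout. This step's reaction energy reads -44.4 kcal/mol at B3LYP-D3(BJ)/def2-SVP and -48.1 kcal/mol at ωB97M-V/def2-TZVP, a shift of -3.7 kcal/mol. Among the 124 steps counted for this class, the median shift is -6.4 kcal/mol and eight of ten fall between -8.1 kcal/mol and -3.9 kcal/mol; among those counted, this step lies over that span. Given a further step of the class, take 6.4 kcal/mol off its reaction energy at B3LYP-D3(BJ)/def2-SVP to estimate the one at ωB97M-V/def2-TZVP, allowing 2.5 kcal/mol, that span's farthest reach from its median; the margin is on the shift between the two levels alone, not on how accurate either level is. This step by the rule: -44.4 kcal/mol less 6.4 kcal/mol comes to -50.8 kcal/mol, against -48.1 kcal/mol at ωB97M-V/def2-TZVP, 2.7 kcal/mol away, outside the margin.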